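Which bonds between the labelled atoms have to be made and broken here? The reaction as drawn is `CC(C)(C)O[C:9]1=[C:5](C(F)(F)F)[O:4][C:2](=[O:3])[C:8]1=[O:7]>>CC(C)(C)O[C:9]([C:5](C(F)(F)F)=[O:4])=[C:8]=[O:7].[C-:2]#[O+:3]`. The step drawn here, read from left to right, is a loss of carbon monoxide from a furan-2,3-dione to an alpha-oxoketene.

What is the reactant? The reactant `CC(C)(C)O[C:9]1=[C:5](C(F)(F)F)[O:4][C:2](=[O:3])[C:8]1=[O:7]` is a five-membered ring of C2, C8, C9, C5 and O4. C2 carries O3 as a carbonyl group and is bonded to the ring oxygen O4 and to C8. C8 carries O7 as a second carbonyl group, so the two carbonyl carbons are directly bonded to each other. C9 and C5 are joined by the double bond of the ring. C9 bears a tert-butoxy group through its oxygen, and C5 bears a trifluoromethyl group.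

Which bonds break? O4-C2 breaks, and C2-C8 breaks. These are the two ring bonds at C2, so the ring opens and C2 departs with O3 attached. No bond forms between atoms that were apart, and neither substituent changes any bond of its own.

What becomes of the bonds that remain? O4-C5 rises to a double bond. C9-C5 drops to a single bond. C8-C9 rises to a double bond. C2-O3 rises to a triple bond.

What is new in the products? The open-chain product `CC(C)(C)O[C:9](=[C:8]=[O:7])[C:5](=[O:4])C(F)(F)F` has a ketene unit running from C9 through C8 to O7, and C9 now bears a trifluoroacetyl group, whose carbonyl carbon is C5 and whose carbonyl oxygen is O4. The second product, `[C-:2]#[O+:3]`, is carbon monoxide, drawn with a formal negative charge on C2 and a formal positive charge on O3.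

Barriers from the reactant at its lowest located minimum, in electronic energy, in the gas phase, on geometries optimised at B3LYP-D3(BJ)/def2-SVP. From M06-2X/def2-TZVP to ωB97M-V/def2-TZVP this step's barrier goes from 30.4 kcal/mol to 29.9 kcal/mol: by -0.5 kcal/mol. Its class, 219 steps computed alike, has a median of -1.0 kcal/mol for that change, with eight of ten from -1.5 kcal/mol to -0.4 kcal/mol: this step lies inside that span. Add the class's median to a barrier at M06-2X/def2-TZVP: in eight of ten or more of these steps the sum lay within 0.6 kcal/mol of the barrier at ωB97M-V/def2-TZVP; on a next step of the class allow for as much. For this step too the sum came within the allowance: 29.4 kcal/mol, 0.5 kcal/mol from its barrier at ωB97M-V/def2-TZVP.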